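How far along its path does the saddle point of this tetrazole step lie, and where does that stand among steps of its kind?

Start at the reactant end of the path, before any bond has started to change. There you have one intact molecule, and the whole step is written out with its labels: `COC(=O)Oc1ccc(-[c:6]2[n:5][n:1][n:2](C)[n:4]2)cc1>>COC(=O)Oc1ccc([C:6]#[N+:4][N-:2]C)cc1.[N:5]#[N:1]`. The step drawn here, read from left to right, is a loss of dinitrogen from a 2,5-disubstituted tetrazole to a nitrile imine.

Read the left-hand structure atom by atom. The tetrazole is a five-membered ring of four nitrogens and one carbon. Walking round it by the labels, C6 is bonded to N5, N5 to N1, N1 to N2, N2 to N4, and N4 back to C6. N2 carries a methyl group, while N1, N4 and N5 carry no substituent. C6 carries a benzene ring, and para to C6 that ring bears a methyl carbonate group: a ring oxygen link to a carbonyl carbon, which in turn carries a methoxy group. So the two substituted positions of the tetrazole are C6 and N2, and they are not neighbours: N4 stands between them on one side, N5 and N1 on the other.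

Now take the changes as drawn. Two bonds break: C6-N5 and N2-N1. Cutting both lifts N1 and N5 out of the ring as one unit, still joined to each other, and that unit leaves as dinitrogen, `[N:5]#[N:1]`. No bond joins two atoms that were unbonded in the reactant. One molecule goes in and two come out. What stays behind is an open chain running from C6 through N4 to N2, `C[N-:2][N+:4]#[C:6]c1ccc(OC(=O)OC)cc1`. In that product the drawing has a triple bond at C6-N4, a positive formal charge on N4 and a negative formal charge on N2. N1-N5 is drawn as the triple bond of dinitrogen. The benzene ring with its carbonate stays on C6 from end to end, and the methyl group stays on N2. Those are the two groups that the reacting atoms bear, one at each end of the open chain.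

A bond's progress is the share made of its change in Wiberg bond order from end to end of the path; the energies, electronic, in the gas phase, at B3LYP-D3(BJ)/def2-SVP, count from the minimum at the reactant end of the path. 44.2 kcal/mol is the barrier, +25.3 kcal/mol the reaction energy. The saddle point has C6-N5 at 1.83 Å (bond order 0.50) and N2-N1 at 2.14 Å (bond order 0.34). On the mean the two breaking bonds have come 69% of their way at the saddle point; the 215 steps of its class computed alike show a median of 68%, eight of ten between 67% and 70%: this step lies at the upper edge of that span, within a point of its end. Halved at the median of their reaction energies, +18.9 kcal/mol, these steps show a median of 68% at the saddle points of the less uphill half and of 68% in the other half: within a point of each other: in this class the two halves do not part; this step is of the more uphill half. Taken class by class, 116 classes computed alike: the classes' saddle points lie at a median of 27% in the third with the most downhill median reaction energies (-107.7 kcal/mol to -31.9 kcal/mol), 40% in the middle third, 51% in the third at the uphill end (-6.0 kcal/mol to +37.8 kcal/mol); this step's class, at +18.9 kcal/mol, belongs to the last third; for related steps textbooks know this direction, the more downhill the earlier the saddle point, as the Hammond postulate. Eight of ten or more of the steps of this step's class keep within 2 points of its median; allow for as much on a next step of the class.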